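What could the forecaster see, and what not? It saw the reactant `C=[C:9](/[C:1](N)=[N:2]/N)[CH:5](C)C`, the product `C=[C:9]=[C:1](N)[N:2](N)[CH:5](C)C`, the four bonds that change, and the method. It saw no number of the calculation.

What do the drawn structures say? In the reactant C5, the middle carbon of an isopropyl group, is bonded to C9. C9 bears a double bond to a terminal methylene group and a single bond to C1. C1 bears an amino group and a double bond to N2, and N2 bears an amino group of its own. In the product C5 is bonded to N2. Between the two pictures C5-N2 forms and C5-C9 breaks, C1-N2 drops to a single bond, and C1-C9 rises to a double bond. The reacting atoms C5, C9, C1 and N2 form a ring of four atoms at the transition state.

How did the forecaster argue toward a barrier? The forecaster reasoned that a saturated carbon has only one bonding orbital to share between the atom it leaves and the atom it joins. It reasoned that the shift should therefore be costly. The forecaster thought that a secondary carbon could do little to support a bridging position. It expected the two amino groups to help somewhat at the nitrogen side.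

How did it argue toward the shape of the transition state? The forecaster expected the product to lie above the reactant in energy, since a conjugated unit would be traded for a cumulated one. It concluded that the transition state should be late. The forecaster pictured C5 as standing away from both partners, and it expected the new bond to nitrogen to be the shorter of the two.

What does the saddle point look like? The calculation gives lengths of 2.22 Å for C5-N2 and 2.46 Å for C5-C9 at the transition state. For what comes next, by bond order is meant the Wiberg bond order in the IAO basis, by charge the IAO charge, at B3LYP-D3(BJ)/def2-SVP on the data set's geometries. The calculation gives a C5-N2 bond order of 0.34 at the transition state and a C5-C9 bond order of 0.38. The two bonds of the frame show a C1-C9 bond order of 1.28 and a C1-N2 bond order of 1.41. On how much of its change each bond has made: C5-N2 has made 35% of its change in bond order, and C5-C9 has made 62% of its change in bond order. On the pair: the two forming and breaking bonds have made 49% of their change in bond order on average.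

How high is the barrier? A word on conventions: energies are given in electronic energy at B3LYP-D3/TZVP in the gas phase, unless something else is named, and a barrier is counted from the reactant as the data set optimised it on its own. Bond orders and charges are ours, at B3LYP-D3(BJ)/def2-SVP on the geometries of the RGD1 data set; the energies are that set's own, at B3LYP-D3/TZVP; the set assigned the saddle point to this reaction with a trained classifier, and it reports no path followed from it at a DFT level. The calculation gives a barrier of 88.2 kcal/mol in electronic energy at B3LYP-D3/TZVP in the gas phase (above the reactant as the data set optimised it on its own). For the two sides it gives a 32.1 kcal/mol reaction energy in electronic energy at B3LYP-D3/TZVP in the gas phase (between the molecules of the two sides, each as the data set optimised it on its own). For the way back it gives a 56.0 kcal/mol reverse barrier in electronic energy at B3LYP-D3/TZVP in the gas phase (above the product as the data set optimised it on its own).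

What became of each item? On the barrier: the blind forecast of 48.0 kcal/mol for the barrier in electronic energy at B3LYP-D3/TZVP in the gas phase (above the reactant as the data set optimised it on its own) came out 40.2 kcal/mol too low. On the forming bond: the blind forecast of 2.05 Å for C5-N2 at the transition state came out 0.17 Å too short. On the breaking bond: the forecast of 2.20 Å for C5-C9 came out 0.26 Å too short. On the position of the saddle point: the blind forecast that the transition state would be late does not hold: the transition state is central.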